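The azide `[N-:5]=[N+:1]=[N:9]c1ccc(F)cc1` carries a para-fluorophenyl group on N9, the nitrogen bonded to the benzene ring; N1 stands in the middle of the azide chain and N5 at its free end. The alkyne `C[C:6]#[C:7]C=O` has two different ends: C6 bears a methyl group and C7 bears a formyl group. The azide is drawn with a formal positive charge on N1 and a formal negative charge on N5. Fluorine stands para to N9, and no bond to it changes. The reaction as drawn is `Fc1ccc([N:9]=[N+:1]=[N-:5])cc1.C[C:6]#[C:7]C=O>>C[c:6]1[n:5][n:1][n:9](-c2ccc(F)cc2)[c:7]1C=O`. Reading the labels across the arrow, N9 becomes bonded to C7 and N5 becomes bonded to C6, in the same step. The alkyne ends differ, so two ring isomers can be drawn; the one here has the formyl group on the carbon bonded to N9 and the methyl group on the carbon bonded to N5. The product holds a five-membered ring of three nitrogens and two carbons, with no formal charge on any atom. Going round that ring, the sequence of atoms is N9, N1, N5, C6, C7 and back to N9. N9 carries the fluorophenyl group, C7 the formyl group and C6 the methyl group, while N1 and N5 carry no substituent. C7 and C6, joined by a triple bond in the alkyne, are ring neighbours in the product. The formyl carbon-oxygen double bond and the methyl group appear unchanged on the two sides of the arrow. How high is the barrier for this step? No structure was relaxed in a solvent: each number there rests on single points at the gas-phase geometries and is set against the gas phase; energies are electronic, at B3LYP-D3(BJ)/def2-SVP, the barrier counted from the complex of the two partners; 0.5 kcal/mol or less counts as about the same. The calculation finds a barrier of 18.2 kcal/mol in the gas phase for this step. The conductor-like model raises the barrier by 1.1 kcal/mol in acetonitrile and raises it by 0.6 kcal/mol in toluene. SMD raises the barrier by 0.8 kcal/mol in acetonitrile and raises it by 0.2 kcal/mol in toluene: the second counts as about the same as in the gas phase. The conductor-like model and SMD lie within 0.5 kcal/mol of each other in the barrier, for each solvent. Charges are IAO charges. The labelled atoms are the azide nitrogens N9, N1 and N5 and the alkyne carbons C7 and C6: N9-C7 and N5-C6 form, while N1-N5 and C7-C6 drop in bond order. The labelled atoms bear 0.25 e less charge, whatever its sign, at the transition state than at the reactant end of the path. Of every 100 steps computed alike whose labelled atoms bear over 0.10 e less charge, signs aside, at the transition state, acetonitrile in the conductor-like model lowers the barrier in 31, leaves it about the same in 36 and raises it in 33: this step is one of the 33 with the higher barrier; in SMD acetonitrile raises this step's barrier.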